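Look at the reaction as drawn: `[C@@H]1([C:6](=[CH2:1])C(=O)CC)[C@@]2(C)C=C(C)[C@@H]([C@@]1(C=C(C)C2)C)/C(=C\[C@@H]1C=CC(=O)C1)C.F[C:7](F)F>>[C@H]1([C@@]2(CC(=C[C@@]1(C)[C@@H](/C(=C\[C@@H]1C=CC(C1)=O)C)C(C)=C2)C)C)[C:6]([CH2:1][C:7](F)(F)F)C(CC)=O`. What sits on the reacting atoms? C1 carries two hydrogens and its double bond to C6, and nothing else. C6 carries the carbonyl group of an ethyl ketone and a ring carbon. That ring carbon bears one hydrogen and is bonded to two further ring carbons, each with a methyl group. C7 is the carbon of the trifluoromethyl radical, with its three fluorine atoms and the unpaired electron.

What happens here is an addition of a carbon radical to the methylene carbon of an alkene that bears a carbonyl group.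

Which bonds have to change? You can read that off the two sides. C1-C7 forms as a new bond. C1-C6 falls to a single bond. No bond breaks as drawn. In the product, the unpaired electron stands on C6, right next to the carbonyl carbon.

Now you have two questions about the transition state. How far apart are C1 and C7 there? And what length does C1-C6 have? The computed structure has C1-C7 of length 2.47 Å at the saddle, and you can set that beside C1-C7 of length 1.53 Å at the path's end. For the other bond, compare three pictures: C1-C6 at 1.33 Å in the path's first minimum, C1-C6 at 1.35 Å at the transition state and C1-C6 at 1.50 Å at the product end.

How high is the barrier, then? For the energies, gas-phase electronic energy is meant, counted from the two partners' complex. A neural network potential named OrbMol v2 yielded both geometries and energies. The calculation gives this addition a 1.5 kcal/mol barrier. And the energy of the whole step? For the two sides you get a reaction energy of -40.4 kcal/mol, between the minima at either end. A single conformer and arrangement of the partners was followed, and a lower one may exist. The potential was trained to match ωB97M-V in def2-TZVPD.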